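What should I read off this step's structures, atom by atom, before any calculation comes in?

Start with the groups at the reacting atoms in the drawing: `O=[N+]([O-])c1cccc([C:8]#[N+:9][S-:4])c1.C[C:2]#[C:5]Br>>C[c:2]1[s:4][n:9][c:8](-c2cccc([N+](=O)[O-])c2)[c:5]1Br`.

As drawn, from left to right, this step is a 1,3-dipolar cycloaddition of a nitrile sulfide to an alkyne.

Take the left side one molecule at a time. The first, `O=[N+]([O-])c1cccc([C:8]#[N+:9][S-:4])c1`, carries a benzene ring on C8, and that ring bears a nitro group meta to C8. C8 is triple-bonded to N9, and N9 is bonded to S4. N9 has a formal positive charge and S4 a formal negative charge. The second molecule, `C[C:2]#[C:5]Br`, is a short alkyne with C2 and C5 as its triple-bonded pair. C2 bears a methyl group and C5 bears a bromine atom, and these are the two different ends that the other molecule meets.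

On the right stands a single molecule, `C[c:2]1[s:4][n:9][c:8](-c2cccc([N+](=O)[O-])c2)[c:5]1Br`. Its ring has five members: one sulfur, one nitrogen and three carbons. Two bonds are new on this side. C8-C5 joins the carbon bearing the benzene ring to the carbon bearing bromine, and S4-C2 joins the sulfur to the carbon bearing the methyl group. No bond breaks: C8-N9 and C5-C2, each drawn triple on the left, are ring bonds on the right. N9 and S4 carry no formal charge in the product.

By reaction energy is meant the difference between the separate, relaxed molecules of the two sides; the geometries come from B3LYP-D3(BJ)/def2-SVP and stay the same at both levels; electronic energies in the gas phase are used throughout.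

This step's reaction energy is -84.0 kcal/mol at B3LYP-D3(BJ)/def2-SVP and -92.0 kcal/mol at ωB97M-V/def2-TZVP, a shift of -8.0 kcal/mol.

In this class, with 396 steps counted, the shift has a median of -6.5 kcal/mol, eight of ten from -8.3 kcal/mol to -4.7 kcal/mol; this step, one of those counted, lies inside that span.

As to a further step of the class, its reaction energy at B3LYP-D3(BJ)/def2-SVP less 6.5 kcal/mol stands for the one at ωB97M-V/def2-TZVP, with a margin of 1.8 kcal/mol (how far the span above reaches from its median); that margin is on the change of level alone.

On this step: -84.0 kcal/mol less 6.5 kcal/mol gives -90.5 kcal/mol, where ωB97M-V/def2-TZVP gives -92.0 kcal/mol; the difference, 1.5 kcal/mol, is inside the margin.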